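Draw the step out and look at what sits on the reacting atoms: `[cH:1]1[cH:2][n:6][n:10][cH:3][n:9]1.O=C[CH:7]=[CH2:4]>>O=C[C@H:7]1[C@@H:3]2[N:10]=[N:6][C@@H:2]([CH:1]=[N:9]2)[CH2:4]1`. The step drawn here, read from left to right, is a Diels-Alder reaction of an azine with an alkene.

The azine `[cH:1]1[cH:2][n:6][n:10][cH:3][n:9]1` is a six-membered ring of three carbons and three nitrogens, running C1, C2, N6, N10, C3, N9. C2 carries one hydrogen and has C1 and N6 as ring neighbours. C3 also carries one hydrogen, and it sits between the two nitrogens N9 and N10. C1, the neighbour of C2, carries one hydrogen and is bonded to N9. The alkene `[CH2:4]=[CH:7]C=O` is acrolein: C4 is a methylene end, and C7 carries one hydrogen and the aldehyde group.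

The product side is one molecule, `O=C[C@@H:7]1[CH2:4][C@@H:2]2[CH:1]=[N:9][C@H:3]1[N:10]=[N:6]2`, a bicyclic compound with C2 and C3 as its bridgeheads. Two bonds form, C2-C4 and C3-C7, and no bond breaks. Three bridges of two atoms each link C2 and C3: N6 and N10, C1 and N9, C4 and C7. N6-N10 and C1-N9 each rise to a double bond. C4-C7 drops to a single bond, and C2-N6, N10-C3, C1-C2 and C3-N9 each drop to a single bond. The aldehyde group now stands on ring carbon C7, bonded to bridgehead C3, and C4 is a ring methylene bonded to bridgehead C2.

The comparison is of electronic energies in the gas phase; a reaction energy is the difference between the separate, relaxed molecules of the two sides; both levels are run on one set of geometries, from B3LYP-D3(BJ)/def2-SVP. At M06-2X/def2-TZVP this step's reaction energy is -15.3 kcal/mol; at ωB97M-V/def2-TZVP it is -17.7 kcal/mol: a shift of -2.4 kcal/mol. Over 586 counted steps of this class, the median shift is -3.1 kcal/mol, with eight of ten between -3.7 kcal/mol and -2.6 kcal/mol; among those counted, this step lies over that span. On a further step of the class, the reaction energy at ωB97M-V/def2-TZVP is estimated as the one at M06-2X/def2-TZVP less 3.1 kcal/mol, usually to within 0.6 kcal/mol, as far as that span reaches from the median; such a margin covers the move from one level to the other and says nothing of the error left at the second. Applied to this step, the rule turns -15.3 kcal/mol into -18.4 kcal/mol (less 3.1 kcal/mol); the calculation at ωB97M-V/def2-TZVP has -17.7 kcal/mol, a gap of 0.7 kcal/mol, outside the margin.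

How often such an estimate holds was counted on some computed cases of the class; for further cases it may hold less often.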